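The reactant `C[S@:7](=[O:9])[CH2:8]/[CH:2]=[CH:1]/C(F)(F)F` carries a trifluoromethyl group on C1, one end of the C1-C2 double bond. The other end, C2, is joined to the methylene carbon C8, and C8 is bonded to S7, a sulfur that bears a methyl group and the oxygen O9. The reaction as drawn is `C[S@:7](=[O:9])[CH2:8]/[CH:2]=[CH:1]/C(F)(F)F>>C[S:7][O:9][C@H:1](C(F)(F)F)[CH:2]=[CH2:8]`.

The step drawn here, read from left to right, is a [2,3]-sigmatropic rearrangement of an allylic sulfoxide or selenoxide (the Mislow-Evans type).

Read from the drawing, C1-O9 forms and C8-S7 breaks. C2-C8 rises to a double bond, C1-C2 drops to a single bond and S7-O9 drops to a single bond. The trifluoromethyl group stays on C1, which now bears O9, and the methyl group stays on S7. At the transition state the reacting atoms S7, O9, C1, C2 and C8 form a ring of five atoms.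

The forecaster reasoned that the trifluoromethyl group should leave C1 electron-poor and should assist attack by the oxygen. It reasoned that the long and polarizable C8-S7 bond would stretch easily. The forecaster expected C1-O9 to be fairly advanced at the transition state and C8-S7 to be clearly stretched. It concluded that C8-S7 would have moved further toward its product bond order than C1-O9, which would still have a way to go. The forecaster argued that this aid to bond formation should ease the barrier.

Consider the geometry first. The reactant has C8-S7 at 1.89 Å at the reactant end of the path, and the product has C1-O9 at 1.42 Å at the product end of the path. Between these two ends, the optimised saddle point has lengths of 2.04 Å for C1-O9 and 2.49 Å for C8-S7 at the transition state. The forecast of 2.02 Å for C1-O9 came out 0.02 Å too short, which counts as a hit. Turning to the bond that breaks, the forecast of 2.42 Å for C8-S7 came out 0.07 Å too short, which counts as a hit.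

How far has each bond come? Bond orders are Wiberg bond orders in the IAO basis and charges are IAO charges, at B3LYP-D3(BJ)/def2-SVP. The two bonds named in the drawing stand as C1-O9 with a bond order of 0.37 at the transition state and C8-S7 with a bond order of 0.34. Measured against the two ends of the path, C1-O9 has made 37% of its change in bond order, and C8-S7 has made 57% of its change in bond order. The blind forecast that C8-S7 would be further along than C1-O9 at the transition state holds: C8-S7 is further along than C1-O9 at the transition state. The remaining bonds of the ring appear as C2-C8 with a bond order of 1.49 at the transition state, C1-C2 with a bond order of 1.42 and S7-O9 with a bond order of 1.17.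

Where on the path does this point lie? On average the two forming and breaking bonds stand at 47% of their change in bond order, with a synchronicity of 0.79 at the transition state. The transition state is central, and the path runs in one stage.

How high is the climb? Energies are given in electronic energy at ωB97M-V/def2-TZVP//B3LYP-D3(BJ)/def2-SVP in the gas phase, unless something else is named, and a barrier is counted from the minimum at the reactant end of the path. The calculation gives a barrier of 26.0 kcal/mol in electronic energy above the minimum at the reactant end of the path at ωB97M-V/def2-TZVP//B3LYP-D3(BJ)/def2-SVP in the gas phase. The blind forecast of 24.0 kcal/mol for the barrier in electronic energy above the minimum at the reactant end of the path at ωB97M-V/def2-TZVP//B3LYP-D3(BJ)/def2-SVP in the gas phase came out 2.0 kcal/mol too low, which counts as a hit. Where the step ends is the remaining question, and the calculation places there a 1.7 kcal/mol reaction energy in electronic energy between the minima at the two ends of the path at ωB97M-V/def2-TZVP//B3LYP-D3(BJ)/def2-SVP in the gas phase.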